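The 3-pyridyl member is `C[C:2](=[O:9])/[CH:7]=[C:5](/c1cccnc1)[CH3:1]>>C/[C:2]([OH:9])=[CH:7]/[C:5](c1cccnc1)=[CH2:1]`, and the methoxy member is `CO/[C:5]([CH3:1])=[CH:7]/[C:2](C)=[O:9]>>CO[C:5](=[CH2:1])/[CH:7]=[C:2](/C)[OH:9]`. As drawn, from left to right, either reaction is a [1,5] sigmatropic shift of hydrogen from a methyl group, cis to the carbonyl group, to the oxygen of an enone or enal, giving a dienol. Both reactants share a chain of five heavy atoms: O9, C2, C7, C5 and C1. Each reactant is an enone in which O9 is the carbonyl oxygen on C2, C2 also bears a methyl group and is joined to C7, C7 is double-bonded to C5, and C5 bears the methyl carbon C1, which carries the migrating atom H1. In each reaction H1-O9 forms and H1-C1 breaks. Along the chain, C1-C5 rises to a double bond and C7-C2 rises to a double bond, while C5-C7 drops to a single bond and C2-O9 drops to a single bond. The one changed group sits on C5. In the 3-pyridyl member it is a six-membered ring with one nitrogen, joined to C5 through a ring carbon one atom removed from that nitrogen. In the methoxy member it is an oxygen bearing a methyl group, joined to C5 through that oxygen. C5 is the direct neighbour of C1, and neither H1-O9 nor H1-C1 ends on C5. Each product is a dienol, with C1 as a methylene end, the former H1 on O9, and the changed group still on C5. One set of geometries, from B3LYP-D3(BJ)/def2-SVP, serves both levels; at 1.0 kcal/mol or less a gap counts as too close to call; the barriers are given in electronic energy, in the gas phase; the zero of both barriers is the reactant at its lowest located minimum. At M06-2X/def2-TZVP the barrier is 28.4 kcal/mol for the 3-pyridyl member and 29.6 kcal/mol for the methoxy member; the gap is 1.2 kcal/mol, and the lower barrier is the 3-pyridyl member's. At ωB97M-V/def2-TZVP, the 3-pyridyl member has a barrier of 28.8 kcal/mol and the methoxy member one of 29.7 kcal/mol, a gap of 0.9 kcal/mol: too close to call. From M06-2X/def2-TZVP to ωB97M-V/def2-TZVP the 3-pyridyl member's barrier moves by +0.4 kcal/mol and the methoxy member's by +0.1 kcal/mol: the gap (the methoxy member's barrier less the 3-pyridyl member's) goes from +1.2 kcal/mol to +0.9 kcal/mol and so moves by 0.3 kcal/mol. Across 93 counted pairs of 86 reactions in this class, a barrier's move has a median size of 0.5 kcal/mol, a gap's move one of 0.2 kcal/mol, and eight of ten gaps move by no more than 0.3 kcal/mol; the order that is called at M06-2X/def2-TZVP, in 34 pairs, stands at ωB97M-V/def2-TZVP in 30, is turned round in none and is too close to call in 4; the count takes in this pair too. For a further pair of this class, carry the gap over from M06-2X/def2-TZVP to ωB97M-V/def2-TZVP unchanged and allow 0.3 kcal/mol, which covers eight cases of ten; a single barrier is another matter: its median move, 0.5 kcal/mol, is at least twice the gap's, 0.2 kcal/mol; how true either level is lies outside these numbers. The gap of this pair moves by 0.3 kcal/mol, which lies within the 0.3 kcal/mol that covers eight cases of ten; the pair's order, called at M06-2X/def2-TZVP, comes too close to call at ωB97M-V/def2-TZVP.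

How often such an estimate holds was counted on some computed cases of the class; for further cases it may hold less often.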